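`C[c:8]1[n:9][n:10][cH:2][n:6][n:5]1.C[C:1](C)=[CH2:4]`

C8-C4 forms and C2-C1 forms, and nothing breaks as drawn, in the step we have on the board: `C[c:8]1[n:9][n:10][cH:2][n:6][n:5]1.C[C:1](C)=[CH2:4]>>C[C@:8]12[N:9]=[N:10][C@H:2]([N:6]=[N:5]1)[C:1](C)(C)[CH2:4]2`. The step drawn here, read from left to right, is a Diels-Alder reaction of an azine with an alkene. In the six-membered ring of the azine, C8 carries a methyl group and C2 carries a hydrogen. On the alkene, C1 carries two methyl groups and C4 is the methylene end. C4-C1 drops to a single bond. N5-N6 rises to a double bond and N9-N10 rises to a double bond, while C8-N5, N6-C2, C8-N9 and N10-C2 each drop to a single bond.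

We optimise the saddle point and the minima on both sides at B3LYP-D3(BJ)/def2-SVP, and each other level we take up is a single point on those structures. How high is the barrier at the level of the structures? Where do the two sides of the step stand relative to each other? And how far do these numbers differ from level to level?

What follows is electronic energy at B3LYP-D3(BJ)/def2-SVP in the gas phase wherever nothing else is named, with each barrier counted from the separated molecules. For the saddle point, the calculation finds a 9.8 kcal/mol barrier in electronic energy above the separated molecules at B3LYP-D3(BJ)/def2-SVP in the gas phase. Between the two sides of the step we write down a reaction energy of -21.1 kcal/mol in electronic energy between the separate, relaxed molecules of the two sides at B3LYP-D3(BJ)/def2-SVP in the gas phase.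

Now the other levels, one name after another. We begin with B3LYP/6-31G(d). On the board goes a 19.8 kcal/mol barrier in electronic energy above the separated molecules at B3LYP/6-31G(d)//B3LYP-D3(BJ)/def2-SVP in the gas phase. Beside it stands a reaction energy of -12.4 kcal/mol in electronic energy between the separate, relaxed molecules of the two sides at B3LYP/6-31G(d)//B3LYP-D3(BJ)/def2-SVP in the gas phase. In electronic energy in the gas phase, the change from B3LYP-D3(BJ)/def2-SVP to B3LYP/6-31G(d)//B3LYP-D3(BJ)/def2-SVP raises the barrier, counted from the separated molecules, by 10.0 kcal/mol.

Then we turn to B3LYP-D3(BJ)/def2-TZVP. For the same saddle point we note a 13.7 kcal/mol barrier in electronic energy above the separated molecules at B3LYP-D3(BJ)/def2-TZVP//B3LYP-D3(BJ)/def2-SVP in the gas phase. The two sides of the step come to a reaction energy of -15.6 kcal/mol in electronic energy between the separate, relaxed molecules of the two sides at B3LYP-D3(BJ)/def2-TZVP//B3LYP-D3(BJ)/def2-SVP in the gas phase. In electronic energy in the gas phase, the change from B3LYP-D3(BJ)/def2-SVP to B3LYP-D3(BJ)/def2-TZVP//B3LYP-D3(BJ)/def2-SVP raises the barrier, counted from the separated molecules, by 3.9 kcal/mol.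

We move on to a different name, PBE0-D3(BJ)/def2-TZVP. Here the saddle point stands at a 9.6 kcal/mol barrier in electronic energy above the separated molecules at PBE0-D3(BJ)/def2-TZVP//B3LYP-D3(BJ)/def2-SVP in the gas phase. The two sides come to a reaction energy of -26.2 kcal/mol in electronic energy between the separate, relaxed molecules of the two sides at PBE0-D3(BJ)/def2-TZVP//B3LYP-D3(BJ)/def2-SVP in the gas phase. In electronic energy in the gas phase, the change from B3LYP-D3(BJ)/def2-SVP to PBE0-D3(BJ)/def2-TZVP//B3LYP-D3(BJ)/def2-SVP moves the barrier, counted from the separated molecules, by 0.2 kcal/mol, which counts as about the same.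

Two entries remain. We write down a 12.7 kcal/mol barrier in electronic energy above the separated molecules at ωB97X-D/def2-SVP//B3LYP-D3(BJ)/def2-SVP in the gas phase. Next to it goes a reaction energy of -26.2 kcal/mol in electronic energy between the separate, relaxed molecules of the two sides at ωB97X-D/def2-SVP//B3LYP-D3(BJ)/def2-SVP in the gas phase. In electronic energy in the gas phase, the change from B3LYP-D3(BJ)/def2-SVP to ωB97X-D/def2-SVP//B3LYP-D3(BJ)/def2-SVP raises the barrier, counted from the separated molecules, by 2.9 kcal/mol.

Now the last entry. For the saddle point we have a 16.3 kcal/mol barrier in electronic energy above the separated molecules at ωB97X-D/def2-TZVP//B3LYP-D3(BJ)/def2-SVP in the gas phase. The two sides stand at a reaction energy of -21.5 kcal/mol in electronic energy between the separate, relaxed molecules of the two sides at ωB97X-D/def2-TZVP//B3LYP-D3(BJ)/def2-SVP in the gas phase. In electronic energy in the gas phase, the change from B3LYP-D3(BJ)/def2-SVP to ωB97X-D/def2-TZVP//B3LYP-D3(BJ)/def2-SVP raises the barrier, counted from the separated molecules, by 6.5 kcal/mol.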